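Start with what sits at the reacting atoms in the drawing: `[CH3:7][OH:5].C[C:1](C)=[N:8]c1ccncc1>>[CH2:7]=[O:5].C[CH:1](C)[NH:8]c1ccncc1`. The step drawn here, read from left to right, is an uncatalysed transfer of two hydrogens from an alcohol to an imine. The alcohol is methanol. Its carbon, C7, carries three hydrogens, one of them named H7, and its oxygen, O5, carries H5. The only other bond at either atom is C7-O5 itself. In the imine, C1 carries two methyl groups and has no hydrogen of its own, and a double bond joins it to N8. N8 has no hydrogen either; its remaining bond goes to a pyridine ring. That ring has six members, five carbons and one nitrogen, and the carbon holding the imine nitrogen stands opposite the ring nitrogen. The ring and the two methyl groups are drawn unchanged on both sides of the arrow.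

Now the changes. Two hydrogens change partners. H7 leaves C7 for C1: the H7-C7 bond breaks and the H7-C1 bond forms. H5 leaves O5 for N8: the O5-H5 bond breaks and the H5-N8 bond forms. The bond within each heavy-atom pair changes its order: C7-O5 rises to a double bond and C1-N8 drops to a single bond. No bond forms between the two molecules' heavy atoms, so two separate molecules stand on the right as well. One is formaldehyde, with two hydrogens left on C7 and none on O5. The other is a secondary amine, where C1 now bears the former H7 beside its two methyl groups and N8 bears the former H5 beside the pyridine ring.

Counted from the separated molecules: electronic energies, gas phase, geometries from B3LYP-D3(BJ)/def2-SVP throughout. From M06-2X/def2-TZVP to ωB97M-V/def2-TZVP this step's barrier goes from 31.5 kcal/mol to 31.5 kcal/mol: by 0.0 kcal/mol. Over 62 steps of the class, computed alike, that change has a median of -0.2 kcal/mol; its middle eight tenths run from -0.7 kcal/mol to +0.1 kcal/mol: this step lies inside that span. A small median move, -0.2 kcal/mol: what counts on a next step of this class computed alike is the allowance, 0.5 kcal/mol around the barrier at M06-2X/def2-TZVP with the median added: it held in eight of ten or more of these steps. For this step the sum is 31.3 kcal/mol and the barrier at ωB97M-V/def2-TZVP 31.5 kcal/mol: 0.2 kcal/mol apart, within the allowance; with nothing added the two barriers lie 0.0 kcal/mol apart; this step is one of the 62 steps counted.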